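Which bonds change when these two molecules become one?

Start with what sits at the reacting atoms in `C=C[C:8]#[N+:9][O-:1].C[C:5](C)=[N:2]CC#N>>C=C[C:8]1=[N:9][O:1][C:5](C)(C)[N:2]1CC#N`: a vinyl group on C8, two methyl groups on C5 and a cyanomethyl group on N2.

The step drawn here, read from left to right, is a 1,3-dipolar cycloaddition of a nitrile oxide to an imine.

The molecule on the left, `C=C[C:8]#[N+:9][O-:1]`, is the nitrile oxide: a chain of O1, N9 and C8, with a formal plus charge on N9, a formal minus charge on O1 and a triple bond between C8 and N9. Its partner, `C[C:5](C)=[N:2]CC#N`, is the imine, with a double bond between N2 and C5.

The right-hand side is one molecule, `C=C[C:8]1=[N:9][O:1][C:5](C)(C)[N:2]1CC#N`, a five-membered ring of one oxygen, two nitrogens and two carbons. Two bonds are new in it. C8-N2 forms, joining the carbon of the nitrile oxide to the nitrogen of the imine. O1-C5 forms, joining the oxygen of the nitrile oxide to the carbon of the imine. N2-C5 drops to a single bond. C8-N9 is drawn as a triple bond on the left and as a double bond on the right. The formal charges on N9 and O1 are gone from the drawing of the ring.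

Energies, geometries and harmonic frequencies alike come from B3LYP-D3(BJ)/def2-SVP, gas phase; in this class two molecules become one; a reaction energy here is the product side's energy less the reactant side's, taken between the separate, relaxed molecules of the two sides; 298.15 K, every species an ideal gas at 1 atm.

The correction of this step is +18.2 kcal/mol: its reaction energy is -39.4 kcal/mol in electronic energy and -21.2 kcal/mol in free energy.

+15.4 kcal/mol is the entropy term by itself: two freely moving molecules have become one, which trades translation and rotation for vibration; zero-point energy and thermal enthalpy make up the other +2.8 kcal/mol of the correction.

Whatever the class, over 22,021 computed steps in which two molecules become one, the largest with 28 non-hydrogen atoms, the corrections have their median at +18.1 kcal/mol; +16.1 kcal/mol to +19.7 kcal/mol holds four in five; for a step whose class is not counted, that gives: electronic reaction energy plus 18.1 kcal/mol, margin 2.0 kcal/mol. That count is mostly of cycloadditions, though, and a whole class of any kind can lie outside its margin, often at about 15 kcal/mol.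

For the 74 steps counted in this class alone the correction has a median of +17.5 kcal/mol and spans +16.3 kcal/mol to +18.8 kcal/mol in four cases of five; the step told here stands inside that range.

The reaction energy in free energy of a further step of this class is estimated by its electronic reaction energy plus 17.5 kcal/mol, the margin being 1.3 kcal/mol (how far that range reaches from its median); both margins are on the correction between the two kinds of energy, neither on the level's own error.

On this step the coarser rule gives -21.3 kcal/mol against -21.2 kcal/mol computed: 0.1 kcal/mol apart, inside the coarser rule's margin of 2.0 kcal/mol.

Worked with the class's median, -39.4 kcal/mol plus 17.5 kcal/mol comes to -21.9 kcal/mol, 0.7 kcal/mol from the computed -21.2 kcal/mol, inside the class's margin of 1.3 kcal/mol; on this step the rule by the count of molecules is the closer of the two.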